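As drawn, `CC(=O)OC[C:1]#[C:7][CH2:3][O:4][CH:9]=[CH2:2]` carries a vinyl ether on one side of an alkyne and an acetoxymethyl group on the other. C1 bears the acetoxymethyl group. C7 is joined to the methylene C3, which hangs on the ether oxygen O4. O4 is bound to C9, and C9 to the unsubstituted terminal carbon C2. To reach `CC(=O)OC[C:1]([CH2:2][CH:9]=[O:4])=[C:7]=[CH2:3]`, C2-C1 forms and O4-C3 breaks. C9-O4 rises to a double bond, and so does C3-C7; C2-C9 drops to a single bond, and C1-C7 from a triple to a double bond. The reacting atoms form a ring of six atoms at the transition state.

The forecaster reasoned that an uncharged rearrangement of this kind should need heating. It reasoned that the linear alkyne would have to bend on the way to the allene, which should add some cost. The acetoxymethyl group on C1 was expected to offer no useful conjugation. The forecaster thought that the unsubstituted C2 would keep the barrier from going further up. For the reaction energy, the forecaster argued that trading an enol ether and a carbon-oxygen single bond for a carbonyl group and a new carbon-carbon bond should release energy, and that the change from alkyne to allene would take a small amount back.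

One convention comes ahead of the energies: barriers are counted from the reactant at its lowest located minimum; unless something else is named they are given in electronic energy, in the gas phase, at ωB97M-V/def2-TZVP//B3LYP-D3(BJ)/def2-SVP. For this saddle point the calculation finds a barrier of 31.9 kcal/mol in electronic energy above the reactant at its lowest located minimum at ωB97M-V/def2-TZVP//B3LYP-D3(BJ)/def2-SVP in the gas phase. On the height of the climb, the blind forecast of 31.0 kcal/mol for the barrier in electronic energy above the reactant at its lowest located minimum at ωB97M-V/def2-TZVP//B3LYP-D3(BJ)/def2-SVP in the gas phase came out 0.9 kcal/mol too low, which counts as a hit. The product side has a reaction energy in electronic energy between the separate, relaxed molecules of the two sides at ωB97M-V/def2-TZVP//B3LYP-D3(BJ)/def2-SVP in the gas phase that comes to -23.2 kcal/mol. The blind forecast of -17.0 kcal/mol for the reaction energy in electronic energy between the separate, relaxed molecules of the two sides at ωB97M-V/def2-TZVP//B3LYP-D3(BJ)/def2-SVP in the gas phase came out 6.2 kcal/mol too high.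

The same saddle point can be quoted in other kinds of energy. As the next kind, going from electronic energy to electronic energy with zero-point energy at B3LYP-D3(BJ)/def2-SVP in the gas phase lowers the barrier, counted from the reactant at its lowest located minimum, by 1.7 kcal/mol. The enthalpy of activation is the difference in enthalpy between the transition state and the reactant, that is, the electronic difference with zero-point and thermal terms included. In this system going from electronic energy to enthalpy at B3LYP-D3(BJ)/def2-SVP in the gas phase lowers the barrier, counted from the reactant at its lowest located minimum, by 2.0 kcal/mol. With the harmonic free energy one obtains a barrier of 30.9 kcal/mol in free energy (harmonic, 1 atm) above the reactant at its lowest located minimum at ωB97M-V/def2-TZVP//B3LYP-D3(BJ)/def2-SVP in the gas phase. When the low modes are treated after Grimme, the result is a barrier of 30.6 kcal/mol in free energy (low modes after Grimme, 1 atm) above the reactant at its lowest located minimum at ωB97M-V/def2-TZVP//B3LYP-D3(BJ)/def2-SVP in the gas phase. Changing the standard state gives a barrier of 30.9 kcal/mol in free energy (harmonic, 1 M) above the reactant at its lowest located minimum at ωB97M-V/def2-TZVP//B3LYP-D3(BJ)/def2-SVP in the gas phase.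

The starting point of the count is a separate matter. Counted from the end of the path, the computed value is a barrier of 31.9 kcal/mol in electronic energy above the minimum at the reactant end of the path at ωB97M-V/def2-TZVP//B3LYP-D3(BJ)/def2-SVP in the gas phase.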